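In `CC(C)C[C:9](=[CH2:1])[CH2:8][N+:3](C)(C)[O-:2]>>CC(C)C[C:9]([CH2:1][O:2][N:3](C)C)=[CH2:8]`, the nitrogen N3 carries a formal positive charge and four substituents: two methyl groups, the oxygen O2 with its formal negative charge, and the methylene carbon C8. The step drawn here, read from left to right, is a [2,3]-Meisenheimer rearrangement of an allylic amine oxide. C8 links N3 to C9, an alkene carbon that bears an isobutyl group and is double-bonded to the terminal methylene carbon C1. C1 and C8 each carry two hydrogens. The reacting atoms form an open chain of five as drawn, running O2, N3, C8, C9, C1, with the oxygen and the alkene terminus at its two ends. In the step, a new bond C1-O2 forms and C8-N3 breaks. C1-C9 drops to a single bond, and C9-C8 rises to a double bond. The product carries no formal charges: O2 links C1 to the neutral nitrogen N3, and C8 is now the terminal methylene carbon of the alkene. Nothing was optimised in a solvent model: the gas-phase geometries are kept, and the energy in such a model is computed on them as they are; each barrier stands above the reactant at its lowest located minimum; the level is B3LYP-D3(BJ)/def2-SVP throughout, and the kind of energy is electronic. In the gas phase this step's barrier is 15.1 kcal/mol; in a conductor-like polarizable continuum model of toluene it is 17.5 kcal/mol, a shift of +2.4 kcal/mol with the change of medium. Across the 91 steps counted in this class, the same change of medium shifts the barrier by +2.4 kcal/mol in the median, and by +1.1 kcal/mol to +3.1 kcal/mol in eight of ten; this step belongs to those counted and lies within that span. Should a further step of the class come up, its barrier in the gas phase plus 2.4 kcal/mol stands for the one in the conductor-like model of toluene; the margin on that is 1.3 kcal/mol (so far does the span reach from its median); the margin is as wide as the shift scatters in the class and says nothing of a model's accuracy; at 1.3 kcal/mol the margin is over half of the median's 2.4 kcal/mol: the rule says which way the barrier shifts rather than how far. Put to this step, the rule gives 15.1 kcal/mol plus 2.4 kcal/mol, or 17.5 kcal/mol: to the tenth the barrier computed in the conductor-like model of toluene; had nothing been added, 2.4 kcal/mol would lie between the two. With the geometries unchanged, a better level, ωB97M-V/def2-TZVP, gives this step a gas-phase barrier of 25.4 kcal/mol.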